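In `C[CH:4]1[CH2:5][C:7](=O)[CH:6]1N>>C/[CH:4]=[CH:6]\N.O=[C:7]=[CH2:5]`, what becomes of the bonds C6-C7, C4-C5, C6-C4 and C5-C7, and how high is the barrier of the step?

A class here gathers steps in which the same bonds change; in this step two carbon-carbon bonds break and two carbon-carbon single bonds become double bonds; its fellow members are steps that start from one molecule, from two public data sets, recomputed here. In the steps of one class the same bonds change and the same ones share an atom; the members have at most 10 non-hydrogen atoms.

Let us take it bond by bond, on the drawing. C6-C7 and C4-C5 are the bonds that break, and they share no atom. Both belong to the ring of the reactant, a cyclobutanone: four carbon atoms, running C4, C5, C7, C6 and back to C4. C7 is the carbonyl carbon, joined to oxygen by a double bond and to C5 and C6 by single bonds. C5 is a methylene group between C4 and C7. C6 carries one hydrogen and an amino group, and C4 carries one hydrogen and a methyl group. The ring opens into two molecules. C6-C4 rises to a double bond, which gives an enamine whose methyl group on C4 and amino group on C6 are drawn cis across that new double bond. C5-C7 rises to a double bond, which gives ketene: C5 is now a terminal methylene, and C7 bears double bonds to C5 and to oxygen.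

Counted from the minimum at the reactant end of the path: electronic energies, gas phase, geometries from B3LYP-D3(BJ)/def2-SVP throughout. At M06-2X/def2-TZVP this step's barrier is 46.8 kcal/mol, at ωB97M-V/def2-TZVP 48.5 kcal/mol: a move by +1.7 kcal/mol. For that change the class's median is +2.1 kcal/mol over 67 steps computed alike; eight of ten lie between -0.6 kcal/mol and +3.0 kcal/mol; this step lies inside that span. The class's median move, +2.1 kcal/mol, is smaller than the allowance, so it is the allowance that counts; for a next step computed alike expect the barrier at ωB97M-V/def2-TZVP within 2.7 kcal/mol of its barrier at M06-2X/def2-TZVP plus the class's median: it held in eight of ten or more of these steps. With nothing added this step's barrier at M06-2X/def2-TZVP lies 1.7 kcal/mol from the one at ωB97M-V/def2-TZVP; the class's median brings it to 48.9 kcal/mol, which is 0.4 kcal/mol off: within the allowance. This step is one of the 67 steps counted.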